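`CO[C@H:4]1[CH2:2][CH:9]=[N:5]1`

The methoxy group sits on C4 of `CO[C@H:4]1[CH2:2][CH:9]=[N:5]1`, a four-membered ring of C4, C2, C9 and N5. C4 is bonded to the ring nitrogen N5 on one side and to the methylene carbon C2 on the other, and it also carries one hydrogen. C9 carries one hydrogen and the double bond to N5. As drawn, the step runs `CO[C@H:4]1[CH2:2][CH:9]=[N:5]1>>CO/[CH:4]=[N:5]\[CH:9]=[CH2:2]`. As drawn, from left to right, this step is a four-electron ring opening of a 1-azetine.

Reading the two sides against each other, C2-C4 breaks, so the ring opens. C2-C9 rises to a double bond, N5-C4 rises to a double bond, and C9-N5 drops to a single bond. The methoxy group stays on C4, which now belongs to an open chain.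

The saddle point and the minima on both sides were optimised at B3LYP-D3(BJ)/def2-SVP, and every other level named below is a single point on those geometries. Two things are open for anyone planning around this step. How high is the climb from the ring? And how far does that number differ from one level to another? Energies are given in electronic energy at B3LYP-D3(BJ)/def2-SVP in the gas phase, unless something else is named, and a barrier is counted from the reactant at its lowest located minimum.

The shifts come one level at a time, on the same structures throughout. To begin, in electronic energy in the gas phase, the change from B3LYP-D3(BJ)/def2-SVP to B3LYP/6-31G(d)//B3LYP-D3(BJ)/def2-SVP raises the barrier, counted from the reactant at its lowest located minimum, by 2.0 kcal/mol. Next, in electronic energy in the gas phase, the change from B3LYP-D3(BJ)/def2-SVP to B3LYP/def2-SVP//B3LYP-D3(BJ)/def2-SVP raises the barrier, counted from the reactant at its lowest located minimum, by 1.2 kcal/mol. Then, in electronic energy in the gas phase, the change from B3LYP-D3(BJ)/def2-SVP to B3LYP-D3(BJ)/def2-TZVP//B3LYP-D3(BJ)/def2-SVP moves the barrier, counted from the reactant at its lowest located minimum, by 0.7 kcal/mol, which counts as about the same. Finally, in electronic energy in the gas phase, the change from B3LYP-D3(BJ)/def2-SVP to ωB97X-D/def2-TZVP//B3LYP-D3(BJ)/def2-SVP raises the barrier, counted from the reactant at its lowest located minimum, by 4.8 kcal/mol.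

Now for the barriers themselves, in that order. With the saddle point and the minima on both sides kept as optimised at B3LYP-D3(BJ)/def2-SVP, the barrier in electronic energy above the reactant at its lowest located minimum in the gas phase comes to 34.6 kcal/mol at B3LYP-D3(BJ)/def2-SVP, 36.5 kcal/mol at B3LYP/6-31G(d), 35.7 kcal/mol at B3LYP/def2-SVP, 33.9 kcal/mol at B3LYP-D3(BJ)/def2-TZVP and 39.4 kcal/mol at ωB97X-D/def2-TZVP.

What separates the ring and the open chain in energy? The step carries a reaction energy in electronic energy between the separate, relaxed molecules of the two sides at B3LYP-D3(BJ)/def2-SVP in the gas phase that comes to -12.7 kcal/mol. The first single point gives a reaction energy in electronic energy between the separate, relaxed molecules of the two sides at B3LYP/6-31G(d)//B3LYP-D3(BJ)/def2-SVP in the gas phase that comes to -10.0 kcal/mol. The second gives a reaction energy in electronic energy between the separate, relaxed molecules of the two sides at B3LYP/def2-SVP//B3LYP-D3(BJ)/def2-SVP in the gas phase that comes to -11.8 kcal/mol. The third gives a reaction energy in electronic energy between the separate, relaxed molecules of the two sides at B3LYP-D3(BJ)/def2-TZVP//B3LYP-D3(BJ)/def2-SVP in the gas phase that comes to -13.4 kcal/mol. The fourth gives a reaction energy in electronic energy between the separate, relaxed molecules of the two sides at ωB97X-D/def2-TZVP//B3LYP-D3(BJ)/def2-SVP in the gas phase that comes to -7.9 kcal/mol.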